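In `F[C:8]([CH:9]=[CH2:5])=[CH2:1].COC(=O)[C:3](F)=[CH2:7]>>COC(=O)[C@:3]1(F)[CH2:1][C:8](F)=[CH:9][CH2:5][CH2:7]1`, each molecule carries fluorine on or next to the atoms that react. As drawn, from left to right, this step is a Diels-Alder reaction. One molecule, `[CH2:5]=[CH:9][C:8](=[CH2:1])F`, is the diene: its four carbons are C1, C8, C9 and C5, with methylene ends at C1 and C5, and fluorine stands on the inner carbon C8, directly bonded to the reacting end C1. The other molecule, `[CH2:7]=[C:3](F)C(=O)OC`, contributes the double bond C7-C3: C7 is a methylene end, and C3 carries both fluorine and the methoxycarbonyl group. Two bonds form, C5-C7 and C1-C3. C7-C3, C5-C9 and C8-C1 each drop to a single bond, and C9-C8 rises to a double bond. The product, `COC(=O)[C@@:3]1(F)[CH2:7][CH2:5][CH:9]=[C:8](F)[CH2:1]1`, has a new six-membered carbon ring, in which C3 is a stereocentre bearing fluorine and the methoxycarbonyl group, and C8 bears fluorine on the new double bond. At the saddle point the reacting atoms form a ring of six atoms, in the exo arrangement, with methoxycarbonyl as the reference group. In this class two molecules meet at the saddle point; its barriers here are measured from the separated molecules, at B3LYP-D3(BJ)/def2-SVP, gas phase, on that level's own geometries and harmonic frequencies. To the electronic barrier is added the change in zero-point energy, the energy that a molecule's vibrations keep even at absolute zero. This step has an electronic barrier of 13.6 kcal/mol; with zero-point energy it stands at 15.0 kcal/mol: a correction of +1.4 kcal/mol. Among 3,922 steps of this class the correction runs from +1.3 kcal/mol to +2.1 kcal/mol in four cases of five, with +1.7 kcal/mol as its median; the step told here lies inside that range. An estimate for a further step of the class: its electronic barrier and 1.7 kcal/mol on top, give or take 0.4 kcal/mol; at least four counted steps in five bear that out. Here: 13.6 kcal/mol plus 1.7 kcal/mol makes 15.3 kcal/mol, against 15.0 kcal/mol computed: 0.3 kcal/mol apart, inside the margin.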